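A careful reader takes nothing on trust, so begin with what is on the page and what the drawing alone can tell: `FC(F)[CH2:5][OH:1].Clc1ccc([N:9]=[CH2:3])cc1>>FC(F)[CH:5]=[O:1].Clc1ccc([NH:9][CH3:3])cc1`. In the alcohol `[OH:1][CH2:5]C(F)F`, O1 carries H1, and its neighbour C5 carries H5, a second hydrogen and a carbon bearing two fluorine atoms. In the imine `[CH2:3]=[N:9]c1ccc(Cl)cc1`, N9 is double-bonded to the methylene end C3 and single-bonded to a benzene ring with a chlorine atom para to N9.

As drawn, from left to right, this step is an uncatalysed transfer of two hydrogens from an alcohol to an imine.

H5-C3 forms, H1-N9 forms, H5-C5 breaks, O1-H1 breaks. In the drawing, C5-O1 rises to a double bond and C3-N9 drops to a single bond. The carbon with the two fluorine atoms and the ring with the chlorine atom gain and lose nothing as drawn. H1 has to pass from O1 to N9, and H5 from C5 to C3. Each hydrogen has a named sender and a named receiver, and that is all the drawing says.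

The drawing holds neither energies nor distances; for those the calculation is the witness, and a calculation is a model. Terms first, for a sceptic: unless something else is named, an energy here is an electronic energy at B3LYP-D3(BJ)/def2-SVP in the gas phase and a barrier is counted from the complex of the two partners. Likewise, charges are IAO charges and bond orders are Wiberg bond orders in the IAO basis.

What do the four distances say at a point on the way up? At 25% of the stretch of the path in which the bonds change, the electronic energy at B3LYP-D3(BJ)/def2-SVP in the gas phase is 18.5 kcal/mol above the complex of the two partners, with H5-C3 at 1.74 Å (bond order 0.10), H1-N9 at 1.47 Å (0.23), H5-C5 at 1.12 Å (0.83), O1-H1 at 1.02 Å (0.65).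

The path runs in one stage. Where does the transition state lie? The transition state comes at 47% of the stretch of the path in which the bonds change. How high does it stand? The climb comes out as a 29.1 kcal/mol barrier in electronic energy above the complex of the two partners at B3LYP-D3(BJ)/def2-SVP in the gas phase. Beside it stands a 36.3 kcal/mol barrier in electronic energy above the complex of the two partners at ωB97M-V/def2-TZVP//B3LYP-D3(BJ)/def2-SVP in the gas phase.

How far have the four bonds come at the transition state? At the transition state the four forming and breaking bonds stand, on average, at 52% of their change in bond order; under 40% counts as early and over 60% as late, so it is central; the per cent of the stretch measures something else, the place on the way. And the two bonds that must break: is either further along there? At the transition state, O1-H1 is further along than H5-C5.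

Do H5-C5 and O1-H1 change together, or one after the other? Along the path H5-C5 lags behind O1-H1. And H1-N9 against H5-C5? Along the path H1-N9 changes before H5-C5. Can the order of the two breaking bonds be put in figures? O1-H1 is half changed at 39% of the stretch of the path in which the bonds change, and H5-C5 is half changed at 54% of that stretch.

Look once more at H1 between O1 and N9, and at H5 between C5 and C3: how far has each moved? At 49% of the stretch of the path in which the bonds change, the electronic energy at B3LYP-D3(BJ)/def2-SVP in the gas phase is 29.1 kcal/mol above the complex of the two partners, with H5-C3 at 1.50 Å (bond order 0.36), H1-N9 at 1.10 Å (0.66), H5-C5 at 1.29 Å (0.55), O1-H1 at 1.45 Å (0.22). At 49% of that stretch the path is not yet at its end: the energy there lies 27.2 kcal/mol above the minimum at the product end of the path. The calculation closes the account with a reaction energy that comes to 1.9 kcal/mol in electronic energy between the minima at the two ends of the path at B3LYP-D3(BJ)/def2-SVP in the gas phase.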